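`CC(C)[C:4]#[N+:6][CH2-:7].C[C:5](C)=[N:2]C(F)(F)F`

C4-C5 and C7-N2 are the two bonds to make in `CC(C)[C:4]#[N+:6][CH2-:7].C[C:5](C)=[N:2]C(F)(F)F>>CC(C)[C:4]1=[N:6][CH2:7][N:2](C(F)(F)F)[C:5]1(C)C`. As drawn, from left to right, this step is a 1,3-dipolar cycloaddition of a nitrile ylide to an imine. Partner A is `[CH2-:7][N+:6]#[C:4]C(C)C`, which bears C4, N6 and C7, and partner B is `C[C:5](C)=[N:2]C(F)(F)F`, which bears N2 and C5. Reading the drawing, I start from the two ends of partner A: C4 has to bond to C5, and C7 has to bond to N2. No bond has to break outright. The C5-N2 double bond drops to a single bond, and the C4-N6 triple bond drops to a double bond. The product carries a five-membered ring. C4 carries an isopropyl group, C7 is a bare methylene end, C5 carries two methyl groups and N2 carries the trifluoromethyl group.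

In what comes, the bond orders are of Wiberg's kind, in the IAO basis and the charges are IAO charges, at B3LYP-D3(BJ)/def2-SVP. With those groups in place, how far has each new bond come at the saddle point, which partner hands over electrons, how high is the climb, and where does the step end?

In the optimised saddle point I read C4-C5 at 2.16 Å and C7-N2 at 2.69 Å at the transition state. The finished ring has C4-C5 measuring 1.53 Å at the product end of the path and C7-N2 measuring 1.48 Å. Which of the two new bonds has come further? C4-C5 stands at 35% of its change in bond order at the transition state, and C7-N2 stands at 13% of its change in bond order. At the transition state, C7-N2 is less advanced than C4-C5. The two other bonds to watch show a bond order of 1.50 for C5-N2 at the transition state and a bond order of 1.58 for C7-N6. On average the two forming bonds stand at 24% of their change in bond order, and the saddle point is early.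

Now the electrons. Partner A has given up 0.29 e of charge at the transition state, and partner B has taken up 0.29 e of charge at the transition state. On C4, the calculation has a charge of -0.10 e on C4 at the reactant end of the path and then a charge of 0.06 e on C4 at the transition state.

Now the height of the climb. Unless something else is named, an energy here is an electronic energy at ωB97M-V/def2-TZVP on geometries from B3LYP-D3(BJ)/def2-SVP in the gas phase and a barrier is counted from the complex of the two partners. The climb comes out as a barrier that comes to 6.8 kcal/mol in electronic energy above the complex of the two partners at ωB97M-V/def2-TZVP//B3LYP-D3(BJ)/def2-SVP in the gas phase. Where does the step end? It ends with a -61.1 kcal/mol reaction energy in electronic energy between the minima at the two ends of the path at ωB97M-V/def2-TZVP//B3LYP-D3(BJ)/def2-SVP in the gas phase.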